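`C=[C:1]1[O:4][C:7](=O)[C@@:5]1(C)C(F)(F)F>>C=[C:1]=[C:5](C)C(F)(F)F.O=[C:7]=[O:4]` and `C=[C:1]1[O:4][C:7](=O)[C@@:5]1(C)c1ccccn1>>C=[C:1]=[C:5](C)c1ccccn1.O=[C:7]=[O:4]`.

The pair shown is made of two reactions of a single class: each time, from left to right as drawn, a loss of carbon dioxide from a 4-alkylidene beta-lactone to an allene.

Same in both reactions: the left-hand side is one molecule built on a four-membered ring of C1, O4, C7 and C5, with a methylene on C1, a carbonyl oxygen on C7 and a methyl on C5. The right-hand side is two molecules each time. One is carbon dioxide, made of C7, O4 and that carbonyl oxygen. The other is the allene, with C1 as its central carbon, the methylene at one end and C5 at the other. Bond changes, noted once for the trifluoromethyl member and the 2-pyridyl member alike: C5-C7 breaks and O4-C1 breaks, and the ring is gone on the right-hand side. C5-C1 rises to a double bond, and C7-O4 rises to a double bond. The one group changed is on C5: a trifluoromethyl group in the trifluoromethyl member, and in the 2-pyridyl member a 2-pyridyl group, bonded through the ring carbon next to the nitrogen. On the left-hand side that group sits directly on a ring atom whose bonds change. On the right-hand side it sits on C5 as well, an allene end that also carries the methyl.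

Neither the kind of energy nor the medium changes: each number is an electronic reaction energy in the gas phase; lower means more negative or less positive, and a lower member is named only where the two differ by more than 1.0 kcal/mol; at neither level is a structure relaxed again: reactants and products stand as optimised at B3LYP-D3(BJ)/def2-SVP; for both members the reaction energy is taken between the separate, relaxed molecules of the two sides, right-hand side less left-hand side.

For the reaction energy at B3LYP-D3(BJ)/def2-SVP the calculation returns -0.5 kcal/mol for the trifluoromethyl member and -2.1 kcal/mol for the 2-pyridyl member; the two differ by 1.6 kcal/mol, with the 2-pyridyl member the lower.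

At ωB97M-V/def2-TZVP the trifluoromethyl member shows a reaction energy of -0.7 kcal/mol, the 2-pyridyl member one of -0.6 kcal/mol, 0.1 kcal/mol from each other: no lower member is named.

The difference, the 2-pyridyl member's reaction energy less the trifluoromethyl member's, is itself a reaction energy: that of a formal exchange, the 2-pyridyl member's reaction run forwards and the trifluoromethyl member's run backwards.

The trifluoromethyl member's reaction energy shifts by -0.2 kcal/mol between B3LYP-D3(BJ)/def2-SVP and ωB97M-V/def2-TZVP; the 2-pyridyl member's shifts by +1.5 kcal/mol; the difference was -1.6 kcal/mol and becomes +0.1 kcal/mol: a change of 1.7 kcal/mol.

In this class, where 59 pairs of 50 reactions are counted, 0.4 kcal/mol is the median size of a difference's change, 0.3 kcal/mol that of a reaction energy's shift; in eight pairs out of ten the change is 1.0 kcal/mol or less; a lower member can be named at B3LYP-D3(BJ)/def2-SVP in 34 pairs: at ωB97M-V/def2-TZVP the same member is lower in 30, the other in none, and the call is too close in 4; the pairs counted for the class include this pair.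

For one more pair from the class, carry the difference at B3LYP-D3(BJ)/def2-SVP over unchanged; eight times out of ten the difference at ωB97M-V/def2-TZVP lies within 1.0 kcal/mol of that; of the 34 ranked pairs the ranking survives in 30; here the difference is no steadier than a single reaction energy, whose median shift is 0.3 kcal/mol against 0.4 kcal/mol; the 1.0 kcal/mol reflects how the differences scatter, not how accurate either level is.

In this pair the difference changes by 1.7 kcal/mol, outside the rule's 1.0 kcal/mol; the ranking that can be given at B3LYP-D3(BJ)/def2-SVP, with the 2-pyridyl member lower, is too close to call at ωB97M-V/def2-TZVP.

How often such an estimate holds was counted on some computed cases of the class; for further cases it may hold less often.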